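Here are the bonds to make and break, in the step as drawn: `c1c(ccc(c1)Cl)C[CH:6]Oc1ccc(cc1)Cl.[CH:7](C#N)=[CH2:9]>>c1(Cl)ccc(O[C@@H:6]([CH2:9][CH:7]C#N)Cc2ccc(cc2)Cl)cc1`. Which bonds change? You make one new bond, C6-C9, and you break none outright. C9-C7 turns into a single bond. The step is an attack of a carbon radical on an alkene that carries an acceptor group.

Now look at what sits on the reacting atoms. What does C6 carry? It has one hydrogen, an oxygen that links it to a chlorophenyl ring, and a methylene group that links it to a second chlorophenyl ring. And the alkene? C9 is its methylene end, with two hydrogens, and C7 carries the cyano group and one hydrogen. The new bond goes to C9, and in the product C7 is the carbon with the unpaired electron, right beside the cyano group.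

Three questions are open. How far apart are C6 and C9 in the transition state? How long is C9-C7 there? How high is the barrier, and where does the step finish?

Take the new bond. The computation shows C6-C9 at 2.36 Å at the saddle point, beside C6-C9 at 1.54 Å in the path's last minimum. For the alkene bond, you read C9-C7 measuring 1.33 Å at the reactant end, C9-C7 measuring 1.35 Å at the saddle and C9-C7 measuring 1.49 Å at the path's product end.

Now turn to the energy, and note that gas-phase electronic energy is meant, counted from the complex of the two partners. A neural network potential named OrbMol v2 provided the energies and geometries. How high is the climb? This step has a barrier of 2.3 kcal/mol. And where does it finish? You find a -28.3 kcal/mol reaction energy, from one end of the path to the other. Only one starting arrangement and conformer of the partners was followed. The potential was trained to match ωB97M-V/def2-TZVPD.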